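`O=[N+]([O-])c1cccc(/[CH:4]=[CH:3]/[CH2:9][O:6][C:8](C(Cl)(Cl)Cl)=[NH:1])c1`

N1-C4 has to be made and O6-C9 has to be broken to get across this reaction: `O=[N+]([O-])c1cccc(/[CH:4]=[CH:3]/[CH2:9][O:6][C:8](C(Cl)(Cl)Cl)=[NH:1])c1>>O=[N+]([O-])c1cccc([C@@H:4]([NH:1][C:8](C(Cl)(Cl)Cl)=[O:6])[CH:3]=[CH2:9])c1`. The step drawn here, read from left to right, is a [3,3]-sigmatropic rearrangement of an allylic imidate to an amide (the Overman type).

The starting material is a trichloroacetimidate. C8 carries the trichloromethyl group, a double bond to N1 and a single bond to O6, and N1 bears one hydrogen. O6 is tied to the methylene carbon C9, and C9 is tied to C3. C3-C4 is the double bond of the chain, drawn trans, and C4 holds a benzene ring with a nitro group meta to the chain.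

On the imidate side, C8-O6 rises to a double bond and N1-C8 drops to a single bond. On the alkene side, C3-C4 drops to a single bond and C9-C3 rises to a double bond. At the saddle point the six atoms N1, C8, O6, C9, C3 and C4 form a ring, laid out as a chair.

The product is a trichloroacetamide, with O6 as its carbonyl oxygen and N1 as its nitrogen, linking C8 to C4. C4 is drawn as a stereocentre of one defined configuration, and it bears a hydrogen, N1, the nitrophenyl ring and C3. C3 and C9 make up a vinyl group, with C9 as its methylene end.

Barriers are heights above the reactant at its lowest located minimum; all barriers rest on electronic energies from B3LYP-D3(BJ)/def2-SVP; a solvent model enters by single points alone, on the geometries optimised in the gas phase. This step's barrier stands at 30.6 kcal/mol in the gas phase and at 28.3 kcal/mol in a conductor-like polarizable continuum model of acetonitrile; that makes a shift of -2.3 kcal/mol. Among the steps counted for the class, 395 in all, the shifts centre on a median of -1.9 kcal/mol, with eight of ten inside -3.3 kcal/mol to -0.4 kcal/mol; this step belongs to those counted and lies within that span. Should a further step of the class come up, to get the barrier in the conductor-like model of acetonitrile, take 1.9 kcal/mol off the one in the gas phase, the margin being 1.5 kcal/mol (so far does the span reach from its median); the margin tells how well the one medium's barrier can stand in for the other's, nothing on the continuum model's accuracy; at 1.5 kcal/mol the margin is over half of the median's 1.9 kcal/mol: the rule says which way the barrier shifts rather than how far. With this step's own numbers the rule reads 30.6 kcal/mol less 1.9 kcal/mol, or 28.7 kcal/mol, and the calculation in the conductor-like model of acetonitrile has 28.3 kcal/mol, and that leaves 0.4 kcal/mol, inside the margin; had nothing been taken off, 2.3 kcal/mol would lie between the two.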